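What the forecaster could see was the drawing of the step, the bonds that change, the level and the medium; what it could not see was any number of the calculation. The drawing is `COC(=O)[N-:1][N+:4](C)=[CH2:6].c1coc([C:7]#[CH:5])c1>>COC(=O)[N:1]1[N:4](C)[CH2:6][C:7](c2ccco2)=[CH:5]1`.

As drawn, from left to right, this step is a 1,3-dipolar cycloaddition of an azomethine imine to an alkyne.

Partner A is `[CH2:6]=[N+:4](C)[N-:1]C(=O)OC`, which bears N1, N4 and C6, and partner B is `[CH:5]#[C:7]c1ccco1`, which bears C5 and C7. N1 bears the ester group, N4 bears the methyl group, and C6 is the methylene end. C7 bears the furan ring, and C5 is the terminal carbon of the triple bond. C6-C7 and N1-C5 form, C6-N4 drops to a single bond, and C7-C5 goes from a triple to a double bond. The product holds a new five-membered ring.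

Which of the two new bonds should run ahead? The forecaster reasoned that the furan ring would polarize the triple bond and that C7 would be the more electrophilic carbon. It argued that the ester group would pull density out of the lone pair on N1 and that N1 would be a poorer nucleophile. Therefore the forecaster expected C6-C7 to be clearly the more advanced bond, and it expected N1-C5 to stay the more stretched of the two.

How high should the barrier be, and where should the transition state stand? The forecaster reasoned that the furan ring and the ester group would stabilize a partly charge-separated geometry and that this would keep the climb in check. It judged that the forming bonds would still be stretched but that the geometry would already show ring closure; it concluded that the transition state would be central.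

How far apart are the reacting atoms at the saddle point? The optimised structure has C6-C7 at 2.40 Å at the transition state. The forecast of 2.20 Å for C6-C7 was 0.20 Å too short.

The carbon-nitrogen contact comes next, with N1-C5 at 2.18 Å. The forecast of 2.45 Å for N1-C5 was 0.27 Å too long.

The finished ring has C6-C7 at 1.52 Å at the product end of the path and N1-C5 at 1.40 Å.

What motion carries the system over the saddle point? The structure has a single imaginary frequency of 291i cm-1. In that mode, C6-C7 makes up 65% of the stretching of the two forming bonds in the imaginary mode, and N1-C5 makes up 35% of the stretching of the two forming bonds in the imaginary mode.

How far has each bond come at that point? The bond orders are of Wiberg's kind, in the IAO basis and the charges are IAO charges, at B3LYP-D3(BJ)/def2-SVP. The saddle point carries a bond order of 0.23 for C6-C7 at the transition state and a bond order of 0.28 for N1-C5. The two drawn multiple bonds stand at a bond order of 1.48 for C6-N4 and a bond order of 2.45 for C7-C5. C6-C7 has made 23% of its change in bond order, and N1-C5 has made 24% of its change in bond order. On average the two forming bonds stand at 24% of their change in bond order. The blind forecast that the transition state would be central does not hold: this is an early transition state. At the transition state, N1-C5 and C6-C7 are about equally far along. The forecast that C6-C7 would be clearly the more advanced bond, with N1-C5 the more stretched, does not hold.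

Which way does charge flow between the partners? Partner A has given up 0.09 e of charge at the transition state, and partner B has taken up 0.09 e of charge at the transition state. On the side of the frontier orbitals of the free partners, the gap from the HOMO of partner B to the LUMO of partner A at B3LYP-D3(BJ)/def2-SVP, 4.6 eV, is smaller than the gap from the HOMO of partner A to the LUMO of partner B at B3LYP-D3(BJ)/def2-SVP, 5.2 eV.

What does it cost to bring the partners into this shape? Energies are given in electronic energy at ωB97M-V/def2-TZVP//B3LYP-D3(BJ)/def2-SVP in the gas phase and a barrier is counted from the complex of the two partners, unless something else is named. For the cost of the shape itself, the electronic distortion energy of partner A at B3LYP-D3(BJ)/def2-SVP in the gas phase, 6.8 kcal/mol, and that of partner B, 7.7 kcal/mol, are about the same. Against that cost stands an electronic interaction energy of -15.7 kcal/mol between the two distorted partners at the transition state at B3LYP-D3(BJ)/def2-SVP in the gas phase.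

What does the whole step deliver? Between its two ends the calculation has a -62.2 kcal/mol reaction energy at ωB97M-V/def2-TZVP//B3LYP-D3(BJ)/def2-SVP in the gas phase, in electronic energy, between the minima at the two ends of the path.

How high is the barrier itself? With the saddle point and the minima on both sides kept as optimised at B3LYP-D3(BJ)/def2-SVP, the barrier in electronic energy above the complex of the two partners in the gas phase comes to 7.5 kcal/mol at B3LYP-D3(BJ)/def2-SVP, 10.1 kcal/mol at M06-2X/6-311+G(d,p), 11.1 kcal/mol at M06-2X/def2-TZVP, 11.5 kcal/mol at ωB97X-D/def2-TZVP and 10.2 kcal/mol at ωB97M-V/def2-TZVP. The blind forecast of 13.0 kcal/mol for the barrier in electronic energy above the complex of the two partners at ωB97M-V/def2-TZVP//B3LYP-D3(BJ)/def2-SVP in the gas phase was 2.8 kcal/mol too high.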